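How far along its path does the saddle point of this step lie, and where does that stand among steps of its kind: `COC(=O)C[C@@H](C)[CH:8]=[O+:3][BH3-:4]>>COC(=O)C[C@@H](C)[CH2:8][O:3][BH2:4]`?

H4-C8 has to form and B4-H4 has to break, and those are the two bonds to keep your eye on. Let us read the drawing slowly, one end at a time. The species on the left is `[BH3-:4][O+:3]=[CH:8][C@H](C)CC(=O)OC`, an aldehyde whose carbonyl oxygen O3 is bonded to the boron atom B4. The species on the right is `BOC[C@H](C)CC(=O)OC`. The step drawn here, read from left to right, is a hydride shift from boron to carbon in the Lewis adduct of a borane and a carbonyl compound.

Start at the boron end. On the left, B4 carries three hydrogens, and H4 is one of them; its fourth bond goes to O3. On the right, B4 carries two hydrogens and is still bonded to O3. B4-O3 is drawn as a single line on both sides. The formal charges sit on this same pair of atoms: O3 is drawn positive and B4 negative on the left, and both are drawn neutral on the right.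

Now the carbon end. C8 is the aldehyde carbon. On the left it bears one hydrogen, a double bond to O3 and a bond to the neighbouring carbon of the chain. On the right it bears two hydrogens, H4 being the new one, and C8-O3 drops to a single bond. O3 ends up with two single bonds, one to C8 and one to B4. So H4 moves from B4 to C8, and O3 stands between those two atoms in the drawing, bonded to each.

What sits next to the reacting atoms? The neighbour of C8 is a stereocentre bearing a methyl group, a hydrogen and a methylene group. That methylene group leads on to a methyl ester, and the ester carbonyl carbon is the third carbon along the chain from C8. The ester group and the methyl-bearing carbon are drawn alike on both sides of the arrow.

At B3LYP-D3(BJ)/def2-SVP in the gas phase: electronic energies, counted from the minimum at the reactant end of the path; a bond's progress is the share made of its change in Wiberg bond order between the path's two ends. 16.4 kcal/mol is the barrier, -36.8 kcal/mol the reaction energy. At the saddle point H4-C8 measures 2.01 Å (bond order 0.09) and B4-H4 measures 1.25 Å (bond order 0.84). On the mean the two forming and breaking bonds have come 10% of their way at the saddle point; the 238 steps of its class computed alike show a median of 9%, eight of ten between 5% and 13%: this step lies inside that span. Halved at the median of their reaction energies, -37.7 kcal/mol, these steps show a median of 11% at the saddle points of the more downhill half and of 8% in the other half: 3 points apart, the more downhill half the further along, but step by step the tie is weak (a correlation of -0.25 between reaction energy and progress; short of -0.50): in this class the two halves do not part clearly; this step is of the less downhill half. Three classes computed alike, in the order of their median reaction energies, each with that median and with the median of how far the bonds have come at its saddle points: this step's class, 238 steps: -37.7 kcal/mol, 9%; a transfer of two hydrogens from formic acid to an imine, drawn as one step, 109 steps: -19.2 kcal/mol, 49%; an ester pyrolysis (syn elimination of an acid from a carboxylic or carbonic ester), 220 steps: +8.8 kcal/mol, 53%. Eight of ten or more of the steps of this step's class keep within 4 points of its median; allow for as much on a next step of the class.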